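`CC(C)/[N:4]=[CH:1]/[O:7][c:8]1ccccc1>>CC(C)[N:4]([CH:1]=[O:7])[c:8]1ccccc1`

`Fc1ccccc1/[N:4]=[CH:1]/[O:7][c:8]1ccccc1>>Fc1ccccc1[N:4]([CH:1]=[O:7])[c:8]1ccccc1`

Taken from left to right as drawn, the one reaction is a Chapman rearrangement and so is the other.

Both the isopropyl member and the 2-fluorophenyl member share the four labelled atoms C1, N4, O7 and C8 and the phenyl ring that contains C8. On the left-hand side of each reaction stands one open-chain molecule: C1 bears a hydrogen atom, a double bond to N4 and a single bond to O7, and O7 is joined to the phenyl ring at C8. On the right-hand side stands one formamide, an isomer of that molecule, in which the nitrogen atom N4 carries the formyl group and the phenyl ring. C8-N4 is the new bond, and C8-O7 is lost. O7-C1 rises to a double bond, and C1-N4 drops to a single bond.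

The one group that is changed is the group on N4: an isopropyl group in the isopropyl member, a 2-fluorophenyl group in the 2-fluorophenyl member. On both sides of each reaction this group is attached directly to N4 through a carbon atom, so it sits on an atom whose bonds change. It is next to C1 on both sides, and next to C8 on the right-hand side. In the 2-fluorophenyl member, the fluorine atom stands further off, on the ring carbon adjacent to the one bonded to N4.

A difference of 1.0 kcal/mol or less is too close to call; above that, the lower reaction energy is the more negative or less positive one; the structures of reactants and products were optimised once, at B3LYP-D3(BJ)/def2-SVP, and their harmonic frequencies come from that level too; the level B3LYP-D3(BJ)/def2-SVP and the gas phase are common to the four reaction energies; right-hand side less left-hand side, taken between the reactant and the product, each at its lowest located minimum: that is either member's reaction energy; the conditions behind a free energy are an ideal gas at 1 atm for each molecule, and 298.15 K.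

The isopropyl member has a reaction energy of -19.5 kcal/mol in electronic energy, the 2-fluorophenyl member one of -17.3 kcal/mol: the isopropyl member is lower in reaction energy by 2.2 kcal/mol.

In free energy the reaction energy of the isopropyl member is -18.4 kcal/mol and that of the 2-fluorophenyl member -15.5 kcal/mol; the two differ by 2.9 kcal/mol, with the isopropyl member the lower.

The 2-fluorophenyl member's reaction energy less the isopropyl member's equals the energy of an exchange on paper, in which the 2-fluorophenyl member's reaction runs forwards and the isopropyl member's backwards.

Between electronic energy and free energy the shifts in reaction energy are +1.1 kcal/mol for the isopropyl member, +1.8 kcal/mol for the 2-fluorophenyl member: the difference goes from +2.2 kcal/mol to +2.9 kcal/mol, a change of 0.7 kcal/mol.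

In this class, where 178 pairs of 132 reactions are counted, this change of the kind of energy shifts a reaction energy by 1.0 kcal/mol and the difference within a pair by 0.5 kcal/mol, median sizes; in eight pairs out of ten the difference changes by at most 0.9 kcal/mol; 67 pairs can be ranked in electronic energy, and in free energy the ranking is unchanged in 55, reversed in none and lost, as too close, in 12; this pair is part of that count.

In the case of one more pair from this class, carry the difference in electronic energy over unchanged; eight times out of ten the difference in free energy lies within 0.9 kcal/mol of that; the ranking is kept in 55 of 67 ranked pairs; the 0.5 kcal/mol of a difference compares with 1.0 kcal/mol for a reaction energy on its own: at least double; the 0.9 kcal/mol reflects how the differences scatter, not how accurate the harmonic treatment is.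

This pair: a change of 0.7 kcal/mol in the difference, within the 0.9 kcal/mol that covers eight pairs in ten; and the isopropyl member keeps the lower reaction energy from electronic energy to free energy.

How often such an estimate holds was counted on some computed cases of the class; for further cases it may hold less often.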